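Take the reaction as drawn, with its labels: `C/[N:9]=[CH:3]/[O:7][C:1](=O)c1ccc(C(F)(F)F)cc1>>C[N:9]([CH:3]=[O:7])[C:1](=O)c1ccc(C(F)(F)F)cc1`. As drawn, from left to right, this step is a Mumm rearrangement.

What sits at the reacting atoms on the left? You start at C1, an acyl carbon that bears a doubly bonded oxygen, a benzene ring and a single bond to O7. That ring carries a trifluoromethyl group para to C1. Now walk along the chain from O7 and you reach C3, a carbon with one hydrogen. C3 is doubly bonded to N9, and N9 carries a methyl group. Your reactant is therefore an open chain, with an aroyl group on oxygen at one end and a methyl group on nitrogen at the other.

What is the molecule on the right? It holds the same atoms, connected differently. N9 stands at the centre and bears three groups: the methyl group, C3 and C1. C3 is now a formyl carbon, and O7 is its doubly bonded oxygen. The product is an imide, with two carbonyl groups on one nitrogen.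

Which bond is new on the product side? N9-C1 forms. Which one is gone? O7-C1 breaks. And what about the two bonds in the middle of the chain? C3-O7 rises to a double bond, and C3-N9 drops to a single bond.

Everything here is at B3LYP-D3(BJ)/def2-SVP in the gas phase, the geometries and harmonic frequencies too; the class is one in which one molecule becomes another; both reaction energies are differences between the reactant and the product, each at its lowest located minimum, product side less reactant side; 298.15 K, every species an ideal gas at 1 atm. A correction of +1.4 kcal/mol leads from this step's reaction energy of -19.2 kcal/mol in electronic energy to -17.8 kcal/mol in free energy. By itself the entropy term is +0.6 kcal/mol: no molecule is gained or lost, so little free motion is traded for vibration or back; beside the entropy term stands +0.8 kcal/mol of zero-point energy and thermal enthalpy. Taking every class together, over 14,077 computed steps in which one molecule becomes another, none larger than 26 non-hydrogen atoms, the corrections centre on a median of 0.0 kcal/mol, with four in five between -1.7 kcal/mol and +2.8 kcal/mol; for a step whose class is not counted, that gives: the electronic reaction energy as it stands, margin 2.8 kcal/mol. In this one class 147 steps are counted: median correction +1.7 kcal/mol, four fifths of them between +1.0 kcal/mol and +2.3 kcal/mol; the step told here stands inside that range. For a further step of the class: add 1.7 kcal/mol to its electronic reaction energy to obtain the one in free energy; margin 0.7 kcal/mol, that range's farthest reach from its median; the two margins come from how far the corrections scatter; the error of the level itself is in neither. On this step the coarser rule adds nothing: -19.2 kcal/mol against -17.8 kcal/mol computed, 1.4 kcal/mol apart, inside the coarser rule's margin of 2.8 kcal/mol. By the class's median, -19.2 kcal/mol plus 1.7 kcal/mol, the estimate for this step is -17.5 kcal/mol: a gap of 0.3 kcal/mol to the computed -17.8 kcal/mol, inside the class's margin of 0.7 kcal/mol; on this step the class's rule is the closer of the two.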